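Start with what sits around the reacting atoms. In `C=CC[N+:5](=[CH2:6])[O-:7]` the positively charged nitrogen N5 carries an allyl group, a double bond to the bare methylene carbon C6, and the negatively charged oxygen O7. In `C[C:2]#[C:9]C(F)(F)F` the triple bond joins C2, which bears a methyl group, to C9, which bears a trifluoromethyl group. The allyl double bond stays as it is drawn on both sides of the arrow.

The product `C=CC[N:5]1[CH2:6][C:2](C)=[C:9](C(F)(F)F)[O:7]1` tells which end meets which. The methylene carbon goes to the methyl-bearing alkyne carbon, and C6-C2 forms. The oxygen goes to the carbon with the trifluoromethyl group, and O7-C9 forms. Two new bonds result, and a five-membered ring is drawn in the product. Within it, C6-N5 drops to a single bond, and the triple bond C2-C9 is left as a double bond inside the ring. At the saddle point the reacting atoms form a ring of five atoms: C6, N5, O7, C9 and C2.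

The saddle point and the minima on both sides of it were optimised at B3LYP-D3(BJ)/def2-SVP in the gas phase. Every other level named below is a single point on those same structures. For somebody who only wants to read a barrier out of a paper, the open questions are practical ones. How much does the number for this cycloaddition depend on the level that stands behind it? Which way does each change of level push it? And does the energy of the ring closure itself depend on the level as well?

A word on bookkeeping comes before any energy: what follows is electronic energy at B3LYP-D3(BJ)/def2-SVP in the gas phase wherever nothing else is named, with each barrier counted from the complex of the two partners.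

Take the shifts first, keeping the geometry's own level as the starting point, and begin with the one that differs from it in basis set alone. There, in electronic energy in the gas phase, the change from B3LYP-D3(BJ)/def2-SVP to B3LYP-D3(BJ)/6-31G(d)//B3LYP-D3(BJ)/def2-SVP moves the barrier, counted from the complex of the two partners, by 0.4 kcal/mol, which counts as about the same. Next come the two levels built on the other functional. For the one with the Pople-type basis, in electronic energy in the gas phase, the change from B3LYP-D3(BJ)/def2-SVP to ωB97X-D/6-311+G(d,p)//B3LYP-D3(BJ)/def2-SVP raises the barrier, counted from the complex of the two partners, by 3.7 kcal/mol. For the other, in electronic energy in the gas phase, the change from B3LYP-D3(BJ)/def2-SVP to ωB97X-D/def2-TZVP//B3LYP-D3(BJ)/def2-SVP raises the barrier, counted from the complex of the two partners, by 4.8 kcal/mol.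

Now the heights themselves, in the same order of levels: the barrier in electronic energy above the complex of the two partners in the gas phase, always with the saddle point and the minima on both sides as optimised at B3LYP-D3(BJ)/def2-SVP, comes to 12.3 kcal/mol at B3LYP-D3(BJ)/def2-SVP, 11.9 kcal/mol at B3LYP-D3(BJ)/6-31G(d), 16.1 kcal/mol at ωB97X-D/6-311+G(d,p) and 17.1 kcal/mol at ωB97X-D/def2-TZVP.

What remains is the energy of the ring closure. On the geometry's own level the calculation finds a reaction energy of -44.6 kcal/mol in electronic energy between the minima at the two ends of the path at B3LYP-D3(BJ)/def2-SVP in the gas phase. With the other basis set it comes out as a reaction energy of -46.4 kcal/mol in electronic energy between the minima at the two ends of the path at B3LYP-D3(BJ)/6-31G(d)//B3LYP-D3(BJ)/def2-SVP in the gas phase. The third level yields a reaction energy of -45.3 kcal/mol in electronic energy between the minima at the two ends of the path at ωB97X-D/6-311+G(d,p)//B3LYP-D3(BJ)/def2-SVP in the gas phase. The fourth level has a reaction energy of -45.2 kcal/mol in electronic energy between the minima at the two ends of the path at ωB97X-D/def2-TZVP//B3LYP-D3(BJ)/def2-SVP in the gas phase.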